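What the forecaster could see was the drawn step, with its labels, the bonds marked to break, the level and the medium. What it could not see was any number from the calculation. The step is drawn as `COC(=O)c1ccc([C:9]2=[C:10](C#N)[C:4](=[O:2])[C:6](=[O:8])[O:5]2)cc1>>COC(=O)c1ccc([C:9]([C:10](C#N)=[C:4]=[O:2])=[O:5])cc1.[C-:6]#[O+:8]`.

The reactant holds a five-membered ring. Its atoms, in order, are O5, C6, C4, C10 and C9. C6 and C4 are neighbouring carbonyl carbons, carrying O8 and O2. A double bond joins C9 to C10; C10 bears the cyano group, and C9 bears the aryl ring with its para ester group. Two bonds break, O5-C6 and C6-C4, so C6 leaves the ring with O8 as carbon monoxide.

The step drawn here, read from left to right, is a loss of carbon monoxide from a furan-2,3-dione to an alpha-oxoketene.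

What should the saddle point look like? The forecaster reasoned that the bond between the two carbonyl carbons was intrinsically weak. It expected C6-C4 to be the most advanced bond at the transition state, and it expected the lactone bond O5-C6 to lag. The forecaster concluded that the carbon-oxygen bond should have stretched less than the carbon-carbon bond. The forecaster also judged that free carbon monoxide would still be distant, and it pictured the transition state in the middle of the path.

How high should the climb be? The forecaster reasoned that a ring opening of this kind needed heating. It expected the cyano group to trim the barrier slightly.

Now the geometry: how long are the two bonds at the saddle point? The saddle point carries a single imaginary frequency of 170i cm-1. Of the stretching of the two breaking bonds in the imaginary mode, C6-C4 makes up 69%. The lactone link starts at an O5-C6 distance of 1.40 Å at the reactant end of the path and reaches an O5-C6 distance of 2.19 Å at the transition state. The forecast of 1.60 Å for O5-C6 was 0.59 Å too short. The link between the carbonyl carbons starts at a C6-C4 distance of 1.55 Å at the reactant end of the path and reaches a C6-C4 distance of 2.18 Å at the transition state. The forecast of 2.05 Å for C6-C4 was 0.13 Å too short, which counts as a hit. The forecast that the carbon-oxygen bond would have stretched less than the carbon-carbon bond does not hold.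

What does the step cost in energy? What follows is free energy (low modes after Grimme, 1 M) at ωB97M-V/def2-TZVP on geometries from B3LYP-D3(BJ)/def2-SVP in the gas phase wherever nothing else is named, with each barrier counted from the minimum at the reactant end of the path. The step as a whole carries an 8.2 kcal/mol reaction energy in free energy (low modes after Grimme, 1 M) between the minima at the two ends of the path at ωB97M-V/def2-TZVP//B3LYP-D3(BJ)/def2-SVP in the gas phase. For the climb itself, keeping the structures of the saddle point and of the minima on both sides as B3LYP-D3(BJ)/def2-SVP gave them, the barrier in free energy (low modes after Grimme, 1 M) above the minimum at the reactant end of the path in the gas phase is 28.4 kcal/mol at B3LYP-D3(BJ)/def2-SVP, 26.8 kcal/mol at B3LYP-D3(BJ)/6-31G(d), 26.3 kcal/mol at M06-2X/def2-TZVP, 26.8 kcal/mol at ωB97X-D/6-311+G(d,p) and 25.0 kcal/mol at ωB97M-V/def2-TZVP. The blind forecast of 29.0 kcal/mol for the barrier in free energy (low modes after Grimme, 1 M) above the minimum at the reactant end of the path at ωB97M-V/def2-TZVP//B3LYP-D3(BJ)/def2-SVP in the gas phase was 4.0 kcal/mol too high.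

What has happened to the electrons at the saddle point? The bond orders are of Wiberg's kind, in the IAO basis and the charges are IAO charges, at B3LYP-D3(BJ)/def2-SVP. The two breaking bonds stand at O5-C6 with a bond order of 0.17 at the transition state and C6-C4 with a bond order of 0.28. The departing unit has C6-O8 with a bond order of 2.45. The growing ketene end has C4-C10 with a bond order of 1.38 and C4-O2 with a bond order of 2.04. The remaining part of the ring has O5-C9 with a bond order of 1.66 and C10-C9 with a bond order of 1.08. The departing carbon goes from 0.47 e on C6 at the reactant end of the path to 0.25 e on C6 at the transition state.

How does the path run, and where on it does the saddle point stand? The path has a single stage, and along the path O5-C6 changes before C6-C4. O5-C6 has covered 83% of the way to its product bond order at the transition state, and C6-C4 has covered 68% of the way to its product bond order. The forecast that C6-C4 would lead and O5-C6 would lag does not hold. On average the two breaking bonds stand at 75% of their change in bond order. The blind forecast that the transition state would be central does not hold: the saddle point is late.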